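I start from the bonds in `C[C:8]1=[CH:9]CC[CH:5]=[CH:2]1.COC(=O)[C:7]#[C:3]C(F)(F)F>>COC(=O)[C:7]1=[C:3](C(F)(F)F)[C@@H:5]2CC[C@H:9]1[C:8](C)=[CH:2]2`. C9-C7 and C5-C3 have to form, and no bond breaks outright. C7 carries the ester group, C3 carries the trifluoromethyl group, and C8 carries the methyl group. C7-C3 drops to a double bond. C9-C8 and C2-C5 each drop to a single bond. C8-C2 rises to a double bond. At the saddle point the reacting atoms form a ring of six atoms: C9, C8, C2, C5, C3 and C7.

The step drawn here, read from left to right, is a Diels-Alder reaction with an alkyne as the dienophile. Turning an acyl group about its bond to the alkyne carbon can give more than one saddle point, and only one of them is given here, so its barrier is not shown to be the lowest; in a check of twelve reactions of ester and ketone alkynes (b3lyp-d3bj with def2-svp, three starts each, one group turned) two or three were found, the next about as high as the lowest on ten.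

I take the one saddle point given here. It and the minima on both sides were optimised at B3LYP-D3(BJ)/def2-SVP, and every other level is a single point on those geometries. I have three questions, and I take them in turn. How high is the barrier at the geometry's own level? What does each other level give for it? What does the reaction energy come to at each of them?

Now I need energies, and I fix what they mean: unless something else is named, an energy here is an electronic energy at B3LYP-D3(BJ)/def2-SVP in the gas phase and a barrier is counted from the separated molecules. I begin where the geometry was found, and there the step has a 4.3 kcal/mol barrier in electronic energy above the separated molecules at B3LYP-D3(BJ)/def2-SVP in the gas phase. The next single point carries a 15.9 kcal/mol barrier in electronic energy above the separated molecules at B3LYP/6-31G(d)//B3LYP-D3(BJ)/def2-SVP in the gas phase. I move to another functional and take its two basis sets in turn. The first entry is a 9.5 kcal/mol barrier in electronic energy above the separated molecules at M06-2X/6-311+G(d,p)//B3LYP-D3(BJ)/def2-SVP in the gas phase. The second entry is a 12.3 kcal/mol barrier in electronic energy above the separated molecules at M06-2X/def2-TZVP//B3LYP-D3(BJ)/def2-SVP in the gas phase. One functional remains, again with two basis sets. Its first entry is a 9.7 kcal/mol barrier in electronic energy above the separated molecules at ωB97X-D/def2-SVP//B3LYP-D3(BJ)/def2-SVP in the gas phase. Its second entry is a 14.2 kcal/mol barrier in electronic energy above the separated molecules at ωB97X-D/def2-TZVP//B3LYP-D3(BJ)/def2-SVP in the gas phase.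

Now I leave the saddle point and look at the two ends of the step. I keep the same order. The geometry's own level gives a reaction energy that comes to -63.6 kcal/mol in electronic energy between the separate, relaxed molecules of the two sides at B3LYP-D3(BJ)/def2-SVP in the gas phase. Next comes a reaction energy that comes to -52.3 kcal/mol in electronic energy between the separate, relaxed molecules of the two sides at B3LYP/6-31G(d)//B3LYP-D3(BJ)/def2-SVP in the gas phase. The second functional opens with a reaction energy that comes to -62.8 kcal/mol in electronic energy between the separate, relaxed molecules of the two sides at M06-2X/6-311+G(d,p)//B3LYP-D3(BJ)/def2-SVP in the gas phase. Its other basis set gives a reaction energy that comes to -59.1 kcal/mol in electronic energy between the separate, relaxed molecules of the two sides at M06-2X/def2-TZVP//B3LYP-D3(BJ)/def2-SVP in the gas phase. The third functional opens with a reaction energy that comes to -69.2 kcal/mol in electronic energy between the separate, relaxed molecules of the two sides at ωB97X-D/def2-SVP//B3LYP-D3(BJ)/def2-SVP in the gas phase. Its other basis set gives a reaction energy that comes to -60.0 kcal/mol in electronic energy between the separate, relaxed molecules of the two sides at ωB97X-D/def2-TZVP//B3LYP-D3(BJ)/def2-SVP in the gas phase.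

I go back to the barrier and set each single point against the level of the geometry. How large is each shift? In electronic energy in the gas phase, the change from B3LYP-D3(BJ)/def2-SVP to B3LYP/6-31G(d)//B3LYP-D3(BJ)/def2-SVP raises the barrier, counted from the separated molecules, by 11.6 kcal/mol. For the first of the next pair, in electronic energy in the gas phase, the change from B3LYP-D3(BJ)/def2-SVP to M06-2X/6-311+G(d,p)//B3LYP-D3(BJ)/def2-SVP raises the barrier, counted from the separated molecules, by 5.2 kcal/mol. For its partner, in electronic energy in the gas phase, the change from B3LYP-D3(BJ)/def2-SVP to M06-2X/def2-TZVP//B3LYP-D3(BJ)/def2-SVP raises the barrier, counted from the separated molecules, by 8.0 kcal/mol. In the final pair, in electronic energy in the gas phase, the change from B3LYP-D3(BJ)/def2-SVP to ωB97X-D/def2-SVP//B3LYP-D3(BJ)/def2-SVP raises the barrier, counted from the separated molecules, by 5.4 kcal/mol. And for the single point that remains, in electronic energy in the gas phase, the change from B3LYP-D3(BJ)/def2-SVP to ωB97X-D/def2-TZVP//B3LYP-D3(BJ)/def2-SVP raises the barrier, counted from the separated molecules, by 9.9 kcal/mol.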